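`Fc1ccc([C:3]#[N+:6][O-:2])cc1.C[C:5](Br)=[CH2:7]`

Two bonds have to be made in this case, C3-C7 and O2-C5, and no bond is broken outright. The partners are the nitrile oxide `Fc1ccc([C:3]#[N+:6][O-:2])cc1` and the bromoalkene `C[C:5](Br)=[CH2:7]`; the product is `C[C@:5]1(Br)[O:2][N:6]=[C:3](c2ccc(F)cc2)[CH2:7]1`. In the nitrile oxide, C3 carries the fluorophenyl ring and is drawn with a triple bond to N6, which in turn bears the formally negative O2. In the alkene, C7 is the methylene end and C5 carries both the methyl group and the bromine. C3-N6 drops to a double bond and C7-C5 drops to a single bond as the drawn structures pass from one side to the other. The product ring has five members, O2, N6, C3, C7 and C5, and C5 becomes a stereocentre bonded to oxygen, bromine, methyl and the ring methylene.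

The drawn structures leave several matters open. Where on the path does the transition state lie? How high is it? Do the two new bonds change at one pace, or one after the other? These can be taken up only by following the computed path from the reactant end to the product end.

Two conventions are needed for that. On the energies, energies are given in electronic energy at B3LYP-D3(BJ)/def2-SVP in the gas phase, unless something else is named, and a barrier is counted from the complex of the two partners. On the bonding, by bond order is meant the Wiberg bond order in the IAO basis, by charge the IAO charge.

The place to start is the reactant end of the stretch, where the quantities of interest are the two separations across the gap between the partners. In the calculation, 1% into the stretch of the path in which the bonds change, the electronic energy at B3LYP-D3(BJ)/def2-SVP in the gas phase stands at 11.7 kcal/mol above the complex of the two partners; C3-C7 is 2.54 Å long (bond order 0.06), O2-C5 is 2.67 Å long (0.04).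

The next matter is the position of the top of the profile. According to the computed path, the transition state lies at 29% of the stretch of the path in which the bonds change. The reacting atoms there form a ring of five atoms. The height of this point comes out as a barrier of 17.5 kcal/mol in electronic energy above the complex of the two partners at B3LYP-D3(BJ)/def2-SVP in the gas phase. A single-point treatment on the same geometry yields a barrier of 20.2 kcal/mol in electronic energy above the complex of the two partners at ωB97M-V/def2-TZVP//B3LYP-D3(BJ)/def2-SVP in the gas phase.

Beyond the top, what remains to be looked at is how each of the two contacts stands on the product side, and where the energy is relative to the starting complex. The optimised path shows that 75% into the stretch of the path in which the bonds change, the electronic energy at B3LYP-D3(BJ)/def2-SVP in the gas phase stands at 13.0 kcal/mol below the complex of the two partners; C3-C7 is 1.62 Å long (bond order 0.92), O2-C5 is 1.89 Å long (0.65).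

What a single point of this kind shows is limited to that point. The question of sequence concerns the whole stretch and needs a statement of its own, taken from the bond orders over the entire path. On that basis, along the path C3-C7 changes before O2-C5.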